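Begin at the reactant end of the path, before any bond has started to change. Look at the whole step as drawn, with its labels in place: `c1ccc(-[n:4]2[n:5][n:8][c:1](-c3cccnc3)[n:9]2)cc1>>c1ccc([N-:4][N+:9]#[C:1]c2cccnc2)cc1.[N:5]#[N:8]`. The step drawn here, read from left to right, is a loss of dinitrogen from a 2,5-disubstituted tetrazole to a nitrile imine.

Now take the reactant, `c1ccc(-[n:4]2[n:5][n:8][c:1](-c3cccnc3)[n:9]2)cc1`, and read it slowly with me. What is its core? A tetrazole: a five-membered ring of four nitrogens and one carbon. Walk round it with the labels and you go from C1 to N8, from N8 to N5, from N5 to N4, from N4 to N9, and from N9 back to C1. What sits on that ring? N4 carries a phenyl group. C1 carries a pyridyl group, attached through the ring carbon meta to the pyridine nitrogen. N5, N8 and N9 carry no substituent, so N9 is the one ring atom bonded to both substituted positions, while N5 is the neighbour of N4 and N8 is the neighbour of C1.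

Which bonds go? Two of them: C1-N8 breaks, and N4-N5 breaks. Notice where they lie: each joins a substituted ring atom to one of the pair N5 and N8. Cut both and that pair comes out of the ring, still bonded to each other. What does it become? Dinitrogen, `[N:5]#[N:8]`, in which N5-N8 is drawn as a triple bond. No new bond forms between atoms that started apart.

And what remains of the ring? An open chain, `[C:1](#[N+:9][N-:4]c1ccccc1)c1cccnc1`, with its atoms in the order N4, N9, C1. The phenyl group is still on N4, which now bears a formal negative charge. N9 stays bonded to N4 and bears a formal positive charge. C1 still carries the pyridyl group, and in this chain C1-N9 is drawn as a triple bond. So the five ring atoms end up in two products: three in the chain, two in the dinitrogen.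

Energies are electronic, at B3LYP-D3(BJ)/def2-SVP in the gas phase, counted from the minimum at the reactant end of the path; how far a bond has come means the share made of its change in Wiberg bond order between the path's two ends. 38.7 kcal/mol is the barrier, +18.7 kcal/mol the reaction energy. At the saddle point C1-N8 measures 1.79 Å (bond order 0.52) and N4-N5 measures 2.23 Å (bond order 0.28). On the mean the two breaking bonds have come 69% of their way at the saddle point; the 74 steps of its class computed alike show a median of 68%, eight of ten between 67% and 71%: this step lies inside that span. Of these steps the half with a reaction energy of +20.4 kcal/mol or under has its saddle points at a median of 68%, the other half at 69%: within a point of each other: in this class the two halves do not part; this step is of the less uphill half. Its class beside two others computed alike, in the order of their median reaction energies; each gives that median and the median of how far the bonds have come at the saddle points: a 1,3-dipolar cycloaddition of a sulfine (a thiocarbonyl oxide) to an alkyne, 405 steps: -57.5 kcal/mol, 30%; a [3,3]-sigmatropic rearrangement of an allylic cyanate or thiocyanate to an isocyanate or isothiocyanate, 162 steps: -29.8 kcal/mol, 38%; this step's class, 74 steps: +20.4 kcal/mol, 68%. A next step of this step's class has 3 points to allow for around the class's median: eight of ten or more of its steps keep within that. At the more reliable ωB97M-V/def2-TZVP the median reaction energy for the 1,3-dipolar cycloaddition of a sulfine to an alkyne would be about -50 kcal/mol in place of -57.5 kcal/mol.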